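`CO[C:8]([O:9][CH2:7][C:3](C=O)=[CH2:1])=[CH2:5]`

Two molecules differ here in one group, and it sits on C3: a formyl group in `[CH2:1]=[C:3](C=O)[CH2:7][O:9][C:8](=[CH2:5])OC` and a dimethylcarbamoyl group in `[CH2:5]=[C:8](OC)[O:9][CH2:7][C:3](=[CH2:1])C(=O)N(C)C`. C3 is joined to C1, the methylene end of its double bond, and to C7, the methylene that carries O9. O9 is bonded to C8, which bears a methoxy group and a double bond to C5.

The reaction as drawn for the formyl member is `CO[C:8]([O:9][CH2:7][C:3](C=O)=[CH2:1])=[CH2:5]>>CO[C:8](=[O:9])[CH2:5][CH2:1][C:3](C=O)=[CH2:7]`. In it C5-C1 forms and O9-C7 breaks, and the reacting atoms form a ring of six atoms. C8-O9 rises to a double bond, C7-C3 rises to a double bond, C5-C8 drops to a single bond and C3-C1 drops to a single bond. C3 stands next to C1, which takes the new bond, and next to C7, which gives up its bond to O9.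

What should this one change do to the barrier? The forecaster reasoned that C5 would attack as the electron-rich end and that the group on C3 would set how electrophilic C1 was. It reasoned that both groups would withdraw electrons by conjugation. The forecaster expected the aldehyde to pull harder, because the amide nitrogen would push electron density back into its carbonyl. It argued that a more electrophilic C1 would pair better with C5. The forecaster expected the dimethylamide group to twist and give up some conjugation. The forecaster expected the formyl member to have the lower barrier, and it guessed a size for the gap.

Unless something else is named, an energy here is an electronic energy at ωB97M-V/def2-TZVP on geometries from B3LYP-D3(BJ)/def2-SVP in the gas phase, and a barrier is counted from the reactant at its lowest located minimum. Each member's transition state is a boat; the chair paths are not compared here. The blind forecast that the formyl member would have the lower barrier holds: the barrier in electronic energy above the reactant at its lowest located minimum at ωB97M-V/def2-TZVP//B3LYP-D3(BJ)/def2-SVP in the gas phase for the formyl member, 22.0 kcal/mol, is lower than that for the dimethylcarbamoyl member, 24.3 kcal/mol. As to the size of the gap, the blind forecast of 2.0 kcal/mol for the gap by which the formyl member would lie below the other, both barriers taken in electronic energy above the reactant at its lowest located minimum at ωB97M-V/def2-TZVP//B3LYP-D3(BJ)/def2-SVP in the gas phase, came out 0.3 kcal/mol too small, which counts as a hit. Put as a single difference, the barrier in electronic energy above the reactant at its lowest located minimum at ωB97M-V/def2-TZVP//B3LYP-D3(BJ)/def2-SVP in the gas phase of the formyl member lies 2.3 kcal/mol below that of the dimethylcarbamoyl member.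

What do the two transition states look like around C3? By bond order is meant the Wiberg bond order in the IAO basis, by charge the IAO charge, at B3LYP-D3(BJ)/def2-SVP. C1 is the neighbour of C3 that takes the new bond, and the length of C5-C1 comes up next. In the calculation, C5-C1 at the transition state of the formyl member, 2.21 Å, is shorter than that bond at the transition state of the dimethylcarbamoyl member, 2.25 Å. The other neighbour of C3 is C7, and the bond to ask about there is O9-C7. O9-C7 at the transition state of the dimethylcarbamoyl member, 1.69 Å, is longer than that bond at the transition state of the formyl member, 1.65 Å.

How evenly do the two bonds change? At the transition state of the dimethylcarbamoyl member, C5-C1 and O9-C7 are about equally far along. And where on the path do the saddle points stand? The transition state is early in both members.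

What sits on the reacting atoms? The two members are about the same in the charge on C5, the charge on O9, the charge on C7 and the charge on C1, all at the transition state.

Where does the step end? The reaction energy in electronic energy between the separate, relaxed molecules of the two sides at ωB97M-V/def2-TZVP//B3LYP-D3(BJ)/def2-SVP in the gas phase for the dimethylcarbamoyl member, -39.1 kcal/mol, and that for the formyl member, -38.3 kcal/mol, are about the same.

One further pair of barriers remains to be read. The barrier in electronic energy above the reactant at its lowest located minimum at B3LYP-D3(BJ)/def2-SVP in the gas phase for the dimethylcarbamoyl member, 18.5 kcal/mol, is higher than that for the formyl member, 16.4 kcal/mol.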